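Before anything else, look at what sits on the reacting atoms: `C/[CH:1]=[CH:9]/[CH2:8][CH2:6]/[CH:7]=[CH:5]/c1cccc(Cl)c1>>C[C@H:1]([CH:9]=[CH2:8])[C@H:5](c1cccc(Cl)c1)[CH:7]=[CH2:6]`. At one end of the chain, C1 carries a methyl group. At the other end, C5 carries a chlorophenyl ring, with the chlorine meta to the chain. Next to them stand C9 and C7, the other two alkene carbons. In the middle, C8 and C6 are methylene carbons joined by a single bond.

What has to change? C1-C5 forms and C8-C6 breaks. C9-C8 rises to a double bond. C6-C7 rises to a double bond. C1-C9 drops to a single bond. C7-C5 drops to a single bond. The step drawn here, read from left to right, is a Cope rearrangement. In the calculation, the reacting atoms form a ring of six atoms at the transition state, in the chair shape.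

What would you say about the two ends of the step? The forecaster reasoned that two internal alkenes, one conjugated with the chlorophenyl ring, would give way to two terminal vinyl groups. The forecaster argued that this trade would cost energy, and that losing the conjugation would cost more. Extra branching at C1 and C5 should pay back part of that cost, so the product should lie above the reactant.

And how high is the climb? The forecaster reasoned that the aryl and methyl groups should delocalize radical-like character and trim the barrier. Starting to give up the aryl conjugation should work against that, and the remote chlorine should scarcely matter. The forecaster concluded that the barrier would lie a little below that of the parent reaction.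

Now to the calculation. The setting, unless another is named: electronic energy, ωB97M-V/def2-TZVP//B3LYP-D3(BJ)/def2-SVP, the gas phase, with a barrier measured from the reactant at its lowest located minimum. The climb to the saddle point comes out as a barrier that comes to 39.1 kcal/mol above the reactant at its lowest located minimum, in electronic energy at ωB97M-V/def2-TZVP//B3LYP-D3(BJ)/def2-SVP in the gas phase. The blind forecast of 34.0 kcal/mol for the barrier in electronic energy above the reactant at its lowest located minimum at ωB97M-V/def2-TZVP//B3LYP-D3(BJ)/def2-SVP in the gas phase proved 5.1 kcal/mol too low.

What happens if you keep the geometries and change the level? The barrier in electronic energy above the reactant at its lowest located minimum in the gas phase, always with the saddle point and the minima on both sides as optimised at B3LYP-D3(BJ)/def2-SVP, comes to 33.6 kcal/mol at B3LYP-D3(BJ)/def2-SVP, 33.0 kcal/mol at B3LYP-D3(BJ)/def2-TZVP, 37.8 kcal/mol at M06-2X/6-31G(d), 39.4 kcal/mol at ωB97X-D/6-311+G(d,p) and 39.1 kcal/mol at ωB97M-V/def2-TZVP. Now take each level in turn against the level of the geometry. Set against B3LYP-D3(BJ)/def2-SVP, B3LYP-D3(BJ)/def2-TZVP//B3LYP-D3(BJ)/def2-SVP moves the barrier, counted from the reactant at its lowest located minimum, by 0.6 kcal/mol: the two values count as about the same; both barriers are in electronic energy in the gas phase. Next, set against B3LYP-D3(BJ)/def2-SVP, M06-2X/6-31G(d)//B3LYP-D3(BJ)/def2-SVP raises the barrier, counted from the reactant at its lowest located minimum, by 4.2 kcal/mol; both barriers are in electronic energy in the gas phase. Then, set against B3LYP-D3(BJ)/def2-SVP, ωB97X-D/6-311+G(d,p)//B3LYP-D3(BJ)/def2-SVP raises the barrier, counted from the reactant at its lowest located minimum, by 5.8 kcal/mol; both barriers are in electronic energy in the gas phase.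

Where does the step lead? The path ends with a 4.8 kcal/mol reaction energy between the minima at the two ends of the path, in electronic energy at ωB97M-V/def2-TZVP//B3LYP-D3(BJ)/def2-SVP in the gas phase. The geometry's level has a 7.9 kcal/mol reaction energy between the minima at the two ends of the path, in electronic energy at B3LYP-D3(BJ)/def2-SVP in the gas phase. The calculation also has a 4.9 kcal/mol reaction energy between the reactant and the product, each at its lowest located minimum, in electronic energy at ωB97M-V/def2-TZVP//B3LYP-D3(BJ)/def2-SVP in the gas phase. The blind forecast of 7.0 kcal/mol for the reaction energy in electronic energy between the reactant and the product, each at its lowest located minimum at ωB97M-V/def2-TZVP//B3LYP-D3(BJ)/def2-SVP in the gas phase proved 2.1 kcal/mol too high.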